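We begin with what the forecaster could see: the drawn structures, the bonds that change, the level and the medium. It saw no number of the calculation, so every energy, length and charge stayed hidden from it. We write the step on the board as `C[C:3]#[N+:4][CH2-:1].C/[CH:2]=[CH:5]/C1OCCO1>>C[C:3]1=[N:4][CH2:1][C@H:2](C)[C@H:5]1C1OCCO1`.

As drawn, from left to right, this step is a 1,3-dipolar cycloaddition of a nitrile ylide to an alkene.

Partner A is `[CH2-:1][N+:4]#[C:3]C`, which bears C1, C3 and N4, and partner B is `C/[CH:2]=[CH:5]/C1OCCO1`, which bears C2 and C5.

Let us read the drawing slowly. C3 carries a methyl group, N4 carries the formal positive charge, and C1 is the methylene end with the formal negative charge. C2 carries a methyl group and C5 carries the acetal carbon. That acetal carbon belongs to a five-membered ring with two oxygen atoms. Two bonds form, C3-C5 and C1-C2, and C5-C2 drops to a single bond. The product holds a new five-membered ring with a carbon-nitrogen double bond in it.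

Now we follow the forecaster. The forecaster reasoned that the dipole would have a high-lying filled orbital concentrated on C1. The forecaster judged that the alkene would be a poor electrophile. It reasoned that the main interaction would nonetheless be that filled orbital donating into the alkene's empty orbital, and that this would be concentrated at the C1-C2 contact. The forecaster expected C1-C2 to be the more advanced contact at the transition state and C3-C5 to trail it. The forecaster argued that bending the dipole would cost little and that the frontier gap would be small. From these points the forecaster inferred a figure for the barrier. The forecaster pictured long bonds, a partly bent dipole and a barely pyramidalized alkene at the transition state. The forecaster concluded that a strongly exothermic step should have an early transition state.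

We now need an energy scale, and here it is settled: unless something else is named, an energy here is an electronic energy at ωB97X-D/def2-TZVP on geometries from B3LYP-D3(BJ)/def2-SVP in the gas phase and a barrier is counted from the separated molecules. Between the two ends of the path, the calculation gives a reaction energy that comes to -77.1 kcal/mol in electronic energy between the separate, relaxed molecules of the two sides at ωB97X-D/def2-TZVP//B3LYP-D3(BJ)/def2-SVP in the gas phase. How high is the climb on the way there? Level after level on the same structures (the saddle point and the minima on both sides, from B3LYP-D3(BJ)/def2-SVP), the barrier in electronic energy above the separated molecules in the gas phase reads 2.1 kcal/mol at B3LYP-D3(BJ)/def2-SVP, 4.3 kcal/mol at B3LYP-D3(BJ)/def2-TZVP, 5.5 kcal/mol at M06-2X/def2-TZVP, 4.5 kcal/mol at ωB97X-D/def2-SVP and 6.5 kcal/mol at ωB97X-D/def2-TZVP. The blind forecast of 11.5 kcal/mol for the barrier in electronic energy above the separated molecules at ωB97X-D/def2-TZVP//B3LYP-D3(BJ)/def2-SVP in the gas phase lies 5.0 kcal/mol over the calculated value.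

Next we look at the frontier orbitals. The filled levels come out as the HOMO of partner A at -5.3 eV at B3LYP-D3(BJ)/def2-SVP and the HOMO of partner B at -6.9 eV at B3LYP-D3(BJ)/def2-SVP. Which pairing of filled and empty orbitals stands closer? The gap from the HOMO of partner A to the LUMO of partner B at B3LYP-D3(BJ)/def2-SVP, 5.5 eV, is smaller than the gap from the HOMO of partner B to the LUMO of partner A at B3LYP-D3(BJ)/def2-SVP, 6.7 eV.

Now the cost of bringing both molecules into their transition-state shapes. The electronic distortion energy of partner A at B3LYP-D3(BJ)/def2-SVP in the gas phase, 10.1 kcal/mol, is larger than that of partner B, 6.0 kcal/mol. Set against this cost, the calculation has an electronic interaction energy of -13.9 kcal/mol between the two distorted partners at the transition state at B3LYP-D3(BJ)/def2-SVP in the gas phase.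

On to the geometry of the saddle point, one contact at a time. The optimised structure has C3-C5 measuring 2.44 Å at the transition state. The forecast of 2.50 Å for C3-C5 is 0.06 Å longer than the calculated value and counts as a hit. The other contact comes out as C1-C2 measuring 2.54 Å. The forecast of 2.25 Å for C1-C2 is 0.29 Å shorter than the calculated value. Going by the calculated lengths, the guess that C1-C2 would be the more advanced contact does not hold. For scale, we write beside these C3-C5 measuring 1.53 Å at the product end of the path and C1-C2 measuring 1.55 Å.

For charges and bond orders we need one more convention: the bond orders are of Wiberg's kind, in the IAO basis and the charges are IAO charges, at B3LYP-D3(BJ)/def2-SVP. Let us follow the electrons between the molecules. Partner A has given up 0.12 e of charge at the transition state, and partner B has taken up 0.12 e of charge at the transition state. On the atoms of partner A we find C3 with a charge of -0.04 e at the reactant end of the path, and then C3 with a charge of 0.08 e at the transition state. At the methylene end we find C1 with a charge of -0.32 e at the reactant end of the path, and then C1 with a charge of -0.28 e at the transition state.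

What do the bonds themselves say? The two new contacts carry C3-C5 with a bond order of 0.21 and C1-C2 with a bond order of 0.23. In the same structure we find C5-C2 with a bond order of 1.66 and C1-N4 with a bond order of 1.42. On the scale of the whole change, C3-C5 has made 21% of its change in bond order, and C1-C2 has made 23% of its change in bond order. The two forming bonds have made 22% of their change in bond order on average. The calculation also reports a synchronicity of 0.96 at the transition state. At the transition state, C1-C2 and C3-C5 are about equally far along. Along the path the bonds change in one stage.

That leaves the place of the saddle point on the path. The blind forecast that the transition state would be early holds: this is an early transition state.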